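Start with the drawing, here for the cyclopropyl case: `[CH2:10]=[CH2:9].C1CC1[C:5](=[O:7])[O:6][OH:3]>>[CH2:10]1[CH2:9][O:3]1.C1CC1[C:5]([OH:7])=[O:6]`. The 4-chlorophenyl case has the same ethylene, `[CH2:10]=[CH2:9]`, and carries its ring on the same carbon of the peracid `Clc1ccc([C:5](=[O:7])[O:6][OH:3])cc1`. In both peracids, C5 holds O7 and O6, O6 is joined to O3, and O3 carries H3. The one change is the ring on C5. C5 stands on none of the bonds that form or break as drawn, and it sits next to O6 and O7. Those two oxygens are the ones that matter here: O6 gives up O3, and O7 takes up H3. Reading the drawing across the arrow, C10-O3 and C9-O3 form, O3-O6 and O3-H3 break, and H3-O7 forms.

The forecaster reasoned that the peracid would act as the electrophile, with charge flowing from ethylene toward the departing fragment around C5. It reasoned that the 4-chlorophenyl ring should spread that charge (a mistake, since resonance spreads a carboxylate's charge over its two oxygens, not into the ring) and that the chlorine should add an inductive pull. The forecaster argued that the cyclopropyl ring would push density into the carbonyl and leave O3 less electron-poor. It judged that a more basic O7 would count for less than the electrophilic character of O3. The forecaster expected the 4-chlorophenyl peracid to have the lower barrier, and it also guessed the size of the gap.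

The setting, unless another is named: electronic energy, ωB97M-V/def2-TZVP//B3LYP-D3(BJ)/def2-SVP, the gas phase, with a barrier measured from the separated molecules. As to the order of the two members, the blind forecast that the 4-chlorophenyl member would have the lower barrier holds: the barrier in electronic energy above the separated molecules at ωB97M-V/def2-TZVP//B3LYP-D3(BJ)/def2-SVP in the gas phase for the cyclopropyl member, 26.3 kcal/mol, is higher than that for the 4-chlorophenyl member, 24.6 kcal/mol. The blind forecast of 1.5 kcal/mol for the gap by which the 4-chlorophenyl member would lie below the other, both barriers taken in electronic energy above the separated molecules at ωB97M-V/def2-TZVP//B3LYP-D3(BJ)/def2-SVP in the gas phase, came out 0.2 kcal/mol too small, which counts as a hit. Stated as one figure for the pair, the barrier in electronic energy above the separated molecules at ωB97M-V/def2-TZVP//B3LYP-D3(BJ)/def2-SVP in the gas phase of the cyclopropyl member lies 1.7 kcal/mol above that of the 4-chlorophenyl member.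

Now to the transition states themselves. Bond orders are Wiberg bond orders in the IAO basis, at B3LYP-D3(BJ)/def2-SVP. The transition state is early in both members.

Start with O3-O6, the bond on the oxygen joined to C5. At the transition state of the 4-chlorophenyl member, O3-O6 is further along than O3-H3, and O3-O6 is further along than O3-H3 at the transition state of the cyclopropyl member. Set against the bond that H3 makes to O7, at the transition state of the 4-chlorophenyl member, H3-O7 is less advanced than O3-O6, and at the transition state of the cyclopropyl member, H3-O7 is less advanced than O3-O6.

Next comes H3, on its way between O3 and O7. O3-H3 at the transition state of the 4-chlorophenyl member, 1.02 Å, is shorter than H3-O7, 1.58 Å, and O3-H3 at the transition state of the cyclopropyl member, 1.02 Å, is shorter than H3-O7, 1.57 Å.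

Then the two ethylene carbons, each reaching for O3. C10-O3 at the transition state of the 4-chlorophenyl member, 2.04 Å, and C9-O3, 2.05 Å, are about the same, and C10-O3 at the transition state of the cyclopropyl member, 2.03 Å, and C9-O3, 2.03 Å, are about the same. On progress, at the transition state of the 4-chlorophenyl member, C10-O3 and C9-O3 are about equally far along, and C10-O3 and C9-O3 are about equally far along at the transition state of the cyclopropyl member. Against the bond to O7, at the transition state of the 4-chlorophenyl member, C10-O3 is further along than H3-O7, and at the transition state of the cyclopropyl member, H3-O7 is less advanced than C10-O3.

Across all of these bonds, the two members are about the same in the C10-O3 distance, the C9-O3 distance, the H3-O7 distance, the O3-H3 distance, the O3-O6 distance, the mean share of their change in bond order that the several forming and breaking bonds have made and the synchronicity, all at the transition state.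

That leaves the far end of the step, with the epoxide and the acid apart. The cyclopropyl member ends at a reaction energy of -47.8 kcal/mol in electronic energy between the separate, relaxed molecules of the two sides at ωB97M-V/def2-TZVP//B3LYP-D3(BJ)/def2-SVP in the gas phase for the cyclopropyl member. The 4-chlorophenyl member ends at a reaction energy of -48.8 kcal/mol in electronic energy between the separate, relaxed molecules of the two sides at ωB97M-V/def2-TZVP//B3LYP-D3(BJ)/def2-SVP in the gas phase for the 4-chlorophenyl member.

Then the barriers once again: the barrier in electronic energy above the separated molecules at B3LYP-D3(BJ)/def2-SVP in the gas phase for the 4-chlorophenyl member, 14.7 kcal/mol, is lower than that for the cyclopropyl member, 15.9 kcal/mol.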